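The 4-fluorophenyl member is `C/[N+:4]([O-:9])=[CH:5]/c1ccc(F)cc1.[CH2:1]=[CH2:3]>>C[N:4]1[O:9][CH2:3][CH2:1][C@H:5]1c1ccc(F)cc1`, and the methyl member is `C/[CH:5]=[N+:4](/C)[O-:9].[CH2:1]=[CH2:3]>>C[C@H:5]1[N:4](C)[O:9][CH2:3][CH2:1]1`. Read from left to right, both reactions drawn here are of one class: each is a 1,3-dipolar cycloaddition of a nitrone to an alkene.

Both members share the same alkene and the same nitrone core. The alkene is ethene, with carbons C1 and C3 and nothing but hydrogen on either. In the nitrone, nitrogen N4 carries a methyl group and oxygen O9, and it is joined by a double bond to carbon C5, which holds one hydrogen. As drawn, N4 bears a formal positive charge and O9 a formal negative charge. Two new bonds form in each reaction: C5-C1 and O9-C3. C1-C3 drops to a single bond. C5-N4 drops to a single bond as well. Neither of these two breaks; each remains in the new ring. The one group that is changed sits on C5, an atom that gains a bond. The 4-fluorophenyl member has a benzene ring there, with fluorine at the ring position opposite the carbon attached to C5. The methyl member has a methyl group there. Each product is a saturated five-membered ring, an isoxazolidine, running N4, O9, C3, C1, C5 and back to N4, and it carries no formal charges. N4 keeps its methyl group, and C5 holds the changed group and one hydrogen.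

The geometries come from the gas phase for both media; gaps of 1.0 kcal/mol or less are left uncalled; a barrier means, for both members, the height above the separated molecules; every barrier below is an electronic energy at B3LYP-D3(BJ)/def2-SVP. The barriers in the gas phase are 11.2 kcal/mol for the 4-fluorophenyl member and 9.3 kcal/mol for the methyl member: the methyl member has the lower one, by 1.9 kcal/mol. In a conductor-like polarizable continuum model of acetonitrile the barrier is 13.8 kcal/mol for the 4-fluorophenyl member and 12.1 kcal/mol for the methyl member: the two lie 1.7 kcal/mol apart, and the methyl member has the lower barrier. With the change of medium the 4-fluorophenyl member's barrier moves by +2.6 kcal/mol and the methyl member's by +2.8 kcal/mol; the methyl member's barrier less the 4-fluorophenyl member's makes a gap of -1.9 kcal/mol before the change and of -1.7 kcal/mol after, a move of 0.2 kcal/mol. Taking the counted pairs of the class together, 161 pairs of 208 reactions, a barrier's move has a median size of 2.9 kcal/mol, a gap's move one of 0.4 kcal/mol, and eight of ten gaps move by no more than 1.0 kcal/mol; the order that is called in the gas phase, in 97 pairs, stands in the conductor-like model of acetonitrile in 78, is turned round in 2 and is too close to call in 17; this pair is among those counted. When a further pair of the class is taken up, the gap in the gas phase stands for the gap in the conductor-like model of acetonitrile, give or take 1.0 kcal/mol in eight cases of ten; against a gap's 0.4 kcal/mol, a barrier's own median move is 2.9 kcal/mol: twice as much or more; these numbers leave aside how near the continuum model comes to the truth. This pair's own move of the gap, 0.2 kcal/mol, lies within the 1.0 kcal/mol of eight in ten; the methyl member has the lower barrier in the gas phase and in the conductor-like model of acetonitrile alike: the order holds.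

How often such an estimate holds was counted on some computed cases of the class; for further cases it may hold less often.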